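The ring in which the bonds change has six atoms, at an endo transition state, and the reaction as drawn is `F[C:4]([CH:9]=[CH2:2])=[CH2:3].c1csc([CH:1]=[O:8])c1>>F[C:4]1=[CH:9][CH2:2][C@H:1](c2cccs2)[O:8][CH2:3]1`.

The step drawn here, read from left to right, is a hetero-Diels-Alder reaction of a diene with a heterodienophile.

What are the two molecules on the left? `[CH2:2]=[CH:9][C:4](=[CH2:3])F` is a diene with a chain of four carbons, C3, C4, C9 and C2, and its double bonds lie at C4-C3 and C2-C9. `[O:8]=[CH:1]c1cccs1` is thiophene bearing an aldehyde group, whose carbonyl is C1-O8.

What stands on the right? One molecule, `FC1=CC[C@H](c2cccs2)OC1`: a six-membered ring of five carbons and one oxygen.

Which bonds are new? C2-C1 forms, joining one methylene end of the diene to the aldehyde carbon. C3-O8 forms, joining the other methylene end to the aldehyde oxygen.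

Which bonds are gone? No bond between the ring atoms breaks outright. C4-C3 drops to a single bond, C2-C9 drops to a single bond, C1-O8 drops to a single bond, and C9-C4 rises to a double bond.

What sits at the reacting atoms? Fluorine stands on C4, and C9 carries one hydrogen. The thiophene ring stands on C1 through the carbon next to its sulfur. C1 is a stereocentre in the product, drawn as one configuration.

Everything here is at B3LYP-D3(BJ)/def2-SVP in the gas phase, the geometries and harmonic frequencies too; in this class two molecules become one; both reaction energies are differences between the separate, relaxed molecules of the two sides, product side less reactant side.

This step has an electronic reaction energy of -19.2 kcal/mol; with zero-point energy it stands at -14.6 kcal/mol: a correction of +4.6 kcal/mol.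

The correction is a change in zero-point energy, the energy that every vibration keeps even at absolute zero: where two molecules join, part of their translation and rotation turns into new vibrations, which add to the product side's zero-point energy.

Class aside, over 22,029 computed steps in which two molecules become one, none larger than 28 non-hydrogen atoms, the median of the corrections is +4.5 kcal/mol and four in five fall between +3.4 kcal/mol and +5.6 kcal/mol; so a step of no known class is estimated by its electronic reaction energy plus 4.5 kcal/mol, with 1.1 kcal/mol as the margin. That margin comes from the classes counted, most of them cycloadditions, and holds less often outside them.

In this one class 648 steps are counted: median correction +5.0 kcal/mol, four fifths of them between +3.4 kcal/mol and +5.7 kcal/mol; this step's own correction lies inside that range.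

For a further step of the class: add 5.0 kcal/mol to its electronic reaction energy to obtain the one with zero-point energy; margin 1.6 kcal/mol (how far that range reaches from its median); what the margin covers is the correction's spread, not the error of a reaction energy.

Here the rule by the count of molecules yields -14.7 kcal/mol and the calculation -14.6 kcal/mol: a gap of 0.1 kcal/mol, inside that rule's margin of 1.1 kcal/mol.

The class's rule on this step: -19.2 kcal/mol plus 5.0 kcal/mol gives -14.2 kcal/mol, 0.4 kcal/mol from the computed -14.6 kcal/mol, inside the class's margin of 1.6 kcal/mol; of the two the rule by the count of molecules lands nearer.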